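Student: When the imine and the amino alcohol swap a carbon fragment, what moves, and where on the way does the energy peak?

Tutor: Let us start with what the drawings show. The small partner is `[NH:1]=[CH2:3]`, a methylene carbon C3 doubly bonded to N1, which carries one hydrogen. The other partner is `N[CH2:2][CH2:4][OH:6]`. Here C2 is a methylene carbon that bears the amino group, C4 is the neighbouring methylene carbon, and C4 carries the hydroxyl oxygen O6 with its hydrogen H6. The products are `[O:6]=[CH2:4]` and `N[CH2:2][CH2:3][NH2:1]`.

Compare the two sides. C2-C3 forms, and this joins the aminomethyl carbon to the imine carbon. H6-N1 forms as well. C4-C2 breaks, which releases C4 with its oxygen, and O6-H6 breaks. C4-O6 rises to a double bond, and C3-N1 drops to a single bond. Follow the atoms round: N1, C3, C2, C4, O6, H6 and back to N1. At the transition state the reacting atoms form a ring of six atoms.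

That leaves several things open. Where do the atoms stand at the start of the stretch in which the bonds change? Where on that stretch is the transition state, and how high is it? Does the hydrogen move with the carbon skeleton, or do they go one after the other?

Two conventions come in here: bond orders are Wiberg bond orders in the IAO basis, and barriers are counted from the complex of the two partners; unless something else is named they are given in electronic energy, in the gas phase, at B3LYP-D3(BJ)/def2-SVP.

Look at the reactant end, and there at the gap between C2 and C3 and at the position of H6 between its two heteroatoms: at 1% of the stretch of the path in which the bonds change the electronic energy at B3LYP-D3(BJ)/def2-SVP in the gas phase is 21.2 kcal/mol above the complex of the two partners, with C2-C3 at 2.65 Å (bond order 0.02), H6-N1 at 1.64 Å (0.16), C4-C2 at 1.63 Å (0.95), O6-H6 at 0.98 Å (0.72).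

Now to the top of the path. The calculation finds that the transition state lies at 40% of the stretch of the path in which the bonds change. Its height is a barrier in electronic energy above the complex of the two partners at B3LYP-D3(BJ)/def2-SVP in the gas phase that comes to 63.3 kcal/mol. A single-point energy on the same geometry yields a barrier in electronic energy above the complex of the two partners at ωB97M-V/def2-TZVP//B3LYP-D3(BJ)/def2-SVP in the gas phase that comes to 71.2 kcal/mol.

What about the sequence of the hydrogen and the new carbon-carbon link? Here along the path C2-C3 lags behind H6-N1. And what is the shape of the whole process? Along the path the bonds change in one stage.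

Beyond the top, watch the same four contacts again. Ask yourself which atom holds H6 and which neighbour C2 is attached to: at 75% of the stretch of the path in which the bonds change the electronic energy at B3LYP-D3(BJ)/def2-SVP in the gas phase is 38.7 kcal/mol above the complex of the two partners, with C2-C3 at 1.92 Å (bond order 0.80), H6-N1 at 1.02 Å (0.86), C4-C2 at 2.46 Å (0.06), O6-H6 at 1.80 Å (0.06).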